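Note to self, on a group-transfer step. All the forecaster had to go on was the drawn structures and the list of changing bonds, with no number of the calculation. The barrier, the lengths at the saddle point and the charges were all hidden from it.

The reaction as drawn: `[CH:2]#[CH:9].CC(C)(C)[C:3]([O:8]C)=[CH2:6]>>C[O:8][CH:9]=[CH2:2].CC(C)(C)[C:3]#[CH:6]`. Partner A is `[CH2:6]=[C:3]([O:8]C)C(C)(C)C`, which bears C3, H6, C6 and O8, and partner B is `[CH:2]#[CH:9]`, which bears C2 and C9. Reading the drawing, C3 of partner A carries the tert-butyl group and the methoxy oxygen O8, and it is double-bonded to C6, which carries H6. Partner B is just C2 and C9 joined by a triple bond. C2-H6 and C9-O8 are the new bonds, while C6-H6 and C3-O8 break. C3-C6 is drawn double on the left and triple on the right, and C9-C2 is drawn triple on the left and double on the right. The reacting atoms C2, H6, C6, C3, O8 and C9 form a ring of six atoms at the transition state.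

The forecaster pictured a concerted transfer of H6 and the methoxy group from partner A to partner B. The whole cost would lie in stretching a carbon-hydrogen bond and a carbon-oxygen bond against weak compensation from the partial new bonds. The forecaster reasoned that the oxygen would be only loosely held at the midpoint of its migration between two carbons. The forecaster argued that the ring would force the linear new triple bond to bend. The forecaster concluded that these costs would set its barrier. It expected the reaction to end close to thermoneutral, so the transition state should be central. The forecaster expected the light hydrogen to transfer easily and the heavier oxygen to show a long partial bond.

Now the computed side. The path runs in one stage, and the saddle point has a single imaginary frequency of 1483i cm-1. Looking into that motion, of the stretching of the four forming and breaking bonds in the imaginary mode, C2-H6 makes up 50%, and of the stretching of the four forming and breaking bonds in the imaginary mode, C6-H6 makes up 50%. On the oxygen side, of the stretching of the four forming and breaking bonds in the imaginary mode, C9-O8 makes up 0%, and of the stretching of the four forming and breaking bonds in the imaginary mode, C3-O8 makes up 0%.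

For the energies from here on, energies are given in electronic energy at ωB97M-V/def2-TZVP//B3LYP-D3(BJ)/def2-SVP in the gas phase, unless something else is named, and a barrier is counted from the complex of the two partners. How high is the saddle point? The barrier in electronic energy above the complex of the two partners in the gas phase, always with the saddle point and the minima on both sides as optimised at B3LYP-D3(BJ)/def2-SVP, comes to 73.8 kcal/mol at B3LYP-D3(BJ)/def2-SVP, 79.2 kcal/mol at M06-2X/def2-TZVP and 77.8 kcal/mol at ωB97M-V/def2-TZVP. The blind forecast of 60.0 kcal/mol for the barrier in electronic energy above the complex of the two partners at ωB97M-V/def2-TZVP//B3LYP-D3(BJ)/def2-SVP in the gas phase was 17.8 kcal/mol too low. The step as a whole comes with a -1.0 kcal/mol reaction energy in electronic energy between the minima at the two ends of the path at ωB97M-V/def2-TZVP//B3LYP-D3(BJ)/def2-SVP in the gas phase.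

Turning to the separated molecules, the 50.7 kcal/mol of electronic energy to distort partner A, the 47.0 kcal/mol of electronic energy to distort partner B and the electronic interaction energy of -28.2 kcal/mol between them add up to the barrier of 69.5 kcal/mol in electronic energy above the separated molecules at B3LYP-D3(BJ)/def2-SVP in the gas phase. One caution: in a basis of this size each partner borrows the other's basis functions once the two are close, which lowers the complex and the transition state by a few kcal/mol against the separated molecules (basis-set superposition). On the orbital side, the gap from the HOMO of partner B to the LUMO of partner A at B3LYP-D3(BJ)/def2-SVP, 9.0 eV, is larger than the gap from the HOMO of partner A to the LUMO of partner B at B3LYP-D3(BJ)/def2-SVP, 7.1 eV.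

Now the geometry, bond by bond. The path ends with C2-H6 measuring 1.09 Å at the product end of the path, and the saddle point has C2-H6 measuring 1.42 Å at the transition state. The forecast of 1.35 Å for C2-H6 was 0.07 Å too short, which counts as a hit. The oxygen side of the ring gives C9-O8 measuring 1.35 Å at the product end of the path and C9-O8 measuring 1.52 Å at the transition state. The forecast of 1.95 Å for C9-O8 was 0.43 Å too long. The two breaking bonds begin with C6-H6 measuring 1.09 Å at the reactant end of the path and C3-O8 measuring 1.37 Å. The saddle point has them at C6-H6 measuring 1.41 Å at the transition state and C3-O8 measuring 1.57 Å.

For the electronic side of the saddle point, by bond order is meant the Wiberg bond order in the IAO basis, by charge the IAO charge, at B3LYP-D3(BJ)/def2-SVP. Between the two molecules, partner A has given up 0.17 e of charge at the transition state, and partner B has taken up 0.17 e of charge at the transition state. The two carbon-carbon bonds of the ring stand at C3-C6 with a bond order of 2.01 at the transition state and C9-C2 with a bond order of 2.04.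

How far has each bond come? For the two bonds to H6, C2-H6 stands at 48% of its change in bond order, and C6-H6 stands at 52% of its change in bond order. Along the path C6-H6 and C2-H6 change together. For the two bonds to O8, C9-O8 stands at 70% of its change in bond order at the transition state, and C3-O8 stands at 32% of its change in bond order. Along the path C9-O8 changes before C3-O8. Over the whole ring the four bonds show a synchronicity of 0.86 at the transition state. On average the four forming and breaking bonds stand at 50% of their change in bond order at the transition state. The blind forecast that the transition state would be central holds: this is a central transition state.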